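I start with the reactant, `C/[C:1](C(=O)O)=[N:8]/[N:4](C)[CH:7]=[O:6]`. C1 carries a methyl group and a carboxylic acid group, and it is double-bonded to N8. N8 is bonded to N4. N4 carries a methyl group and the formyl carbon C7, and C7 is double-bonded to O6. The chain from C1 through N8, N4 and C7 to O6 counts five atoms, with C1 and O6 as its ends.

Now the product, `C[C@:1]1(C(=O)O)[O:6][CH-:7][N+:4](C)=[N:8]1`. C1-O6 forms, so a ring closes. C1 becomes a carbon with four single bonds and a stereocentre. C1-N8 drops to a single bond. C7-O6 drops to a single bond. N4-N8 rises to a double bond. As drawn, N4 bears a positive formal charge and C7 a negative one. One new bond, no bond broken. At the saddle point the reacting atoms form a ring of five atoms.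

What do I want to know? How high is the barrier for this closure? How high does the product lie above the reactant? And how much does each number move when the level changes on the same structures?

I fix the convention once: what follows is electronic energy at B3LYP-D3(BJ)/def2-SVP in the gas phase wherever nothing else is named, with each barrier counted from the minimum at the reactant end of the path. For the climb the calculation gives a 30.2 kcal/mol barrier in electronic energy above the minimum at the reactant end of the path at B3LYP-D3(BJ)/def2-SVP in the gas phase. For the whole step it gives a 24.4 kcal/mol reaction energy in electronic energy between the minima at the two ends of the path at B3LYP-D3(BJ)/def2-SVP in the gas phase.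

I move on to the second level. The calculation gives a 30.2 kcal/mol barrier in electronic energy above the minimum at the reactant end of the path at B3LYP/def2-SVP//B3LYP-D3(BJ)/def2-SVP in the gas phase. In the calculation, at B3LYP-D3(BJ)/def2-SVP, in electronic energy, the D3(BJ) dispersion term moves the barrier, counted from the minimum at the reactant end of the path, by 0.1 kcal/mol, which counts as about the same. The step as a whole comes out as a 23.9 kcal/mol reaction energy in electronic energy between the minima at the two ends of the path at B3LYP/def2-SVP//B3LYP-D3(BJ)/def2-SVP in the gas phase.

Next level. The calculation gives a 28.8 kcal/mol barrier in electronic energy above the minimum at the reactant end of the path at M06-2X/def2-TZVP//B3LYP-D3(BJ)/def2-SVP in the gas phase. By this calculation, going from B3LYP-D3(BJ)/def2-SVP to M06-2X/def2-TZVP//B3LYP-D3(BJ)/def2-SVP, in electronic energy in the gas phase, lowers the barrier, counted from the minimum at the reactant end of the path, by 1.4 kcal/mol. The step as a whole comes out as a 22.3 kcal/mol reaction energy in electronic energy between the minima at the two ends of the path at M06-2X/def2-TZVP//B3LYP-D3(BJ)/def2-SVP in the gas phase.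

One level remains. The calculation gives a 26.9 kcal/mol barrier in electronic energy above the minimum at the reactant end of the path at ωB97M-V/def2-TZVP//B3LYP-D3(BJ)/def2-SVP in the gas phase. The step as a whole comes out as a 21.7 kcal/mol reaction energy in electronic energy between the minima at the two ends of the path at ωB97M-V/def2-TZVP//B3LYP-D3(BJ)/def2-SVP in the gas phase. Against the starting value, the calculation finds that going from B3LYP-D3(BJ)/def2-SVP to ωB97M-V/def2-TZVP//B3LYP-D3(BJ)/def2-SVP, in electronic energy in the gas phase, lowers the barrier, counted from the minimum at the reactant end of the path, by 3.4 kcal/mol.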